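The ring in which the bonds change has six atoms at the saddle point, and the reaction as drawn names them: `FC(F)(F)/[CH:4]=[CH:3]/[CH:9]=[CH2:8].C[C:6](C)=[CH:5]C(=O)C(F)(F)F>>C[C:6]1(C)[C@H:4](C(F)(F)F)[CH:3]=[CH:9][CH2:8][C@@H:5]1C(=O)C(F)(F)F`. Read round the ring, they are C4, C3, C9, C8, C5 and C6. On the left, one molecule carries a trifluoromethyl group on C4 and ends in a methylene carbon, C8. The other has two methyl groups on C6 and a trifluoroacetyl group on C5. The new bonds are C8-C5 and C4-C6. C3-C4 drops to a single bond, C8-C9 drops to a single bond, and C5-C6 drops to a single bond. C9-C3 rises to a double bond. As drawn, from left to right, this step is a Diels-Alder reaction.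

The saddle point is endo, with the trifluoroacetyl carbonyl group s-cis to the reacting C5-C6 double bond. It and the minima on both sides were optimised at B3LYP-D3(BJ)/def2-SVP, and every other level here is a single point on those structures. As a synthetic chemist, I have three plain questions. How high is the barrier? What is the reaction energy? How far do these two numbers differ from level to level?

The level is B3LYP-D3(BJ)/def2-SVP in the gas phase, the energies are given in electronic energy and a barrier is counted from the separated molecules, unless something else is named. The calculation gives a 14.8 kcal/mol barrier at B3LYP-D3(BJ)/def2-SVP in the gas phase, in electronic energy, above the separated molecules. For the step from end to end, it has a -37.8 kcal/mol reaction energy at B3LYP-D3(BJ)/def2-SVP in the gas phase, in electronic energy, between the separate, relaxed molecules of the two sides.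

Now a change of basis set, to B3LYP-D3(BJ)/6-31G(d). These structures then have a 14.4 kcal/mol barrier at B3LYP-D3(BJ)/6-31G(d)//B3LYP-D3(BJ)/def2-SVP in the gas phase, in electronic energy, above the separated molecules. The reaction comes out with a -37.4 kcal/mol reaction energy at B3LYP-D3(BJ)/6-31G(d)//B3LYP-D3(BJ)/def2-SVP in the gas phase, in electronic energy, between the separate, relaxed molecules of the two sides. From B3LYP-D3(BJ)/def2-SVP to B3LYP-D3(BJ)/6-31G(d)//B3LYP-D3(BJ)/def2-SVP the barrier, counted from the separated molecules, moves by 0.4 kcal/mol: the two values count as about the same; both barriers are in electronic energy in the gas phase.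

Staying with that basis set, the next level is B3LYP/6-31G(d). Its calculation yields a 29.0 kcal/mol barrier at B3LYP/6-31G(d)//B3LYP-D3(BJ)/def2-SVP in the gas phase, in electronic energy, above the separated molecules. The step from end to end has a -24.2 kcal/mol reaction energy at B3LYP/6-31G(d)//B3LYP-D3(BJ)/def2-SVP in the gas phase, in electronic energy, between the separate, relaxed molecules of the two sides. From B3LYP-D3(BJ)/def2-SVP to B3LYP/6-31G(d)//B3LYP-D3(BJ)/def2-SVP the barrier, counted from the separated molecules, rises by 14.2 kcal/mol; both barriers are in electronic energy in the gas phase.

What about a different name altogether, M06-2X/6-311+G(d,p)? This single point yields a 19.5 kcal/mol barrier at M06-2X/6-311+G(d,p)//B3LYP-D3(BJ)/def2-SVP in the gas phase, in electronic energy, above the separated molecules. The reaction stands at a -40.5 kcal/mol reaction energy at M06-2X/6-311+G(d,p)//B3LYP-D3(BJ)/def2-SVP in the gas phase, in electronic energy, between the separate, relaxed molecules of the two sides. From B3LYP-D3(BJ)/def2-SVP to M06-2X/6-311+G(d,p)//B3LYP-D3(BJ)/def2-SVP the barrier, counted from the separated molecules, rises by 4.7 kcal/mol; both barriers are in electronic energy in the gas phase.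

One level remains, ωB97X-D/def2-SVP, which uses the basis set of the optimisation. Here the calculation has a 19.2 kcal/mol barrier at ωB97X-D/def2-SVP//B3LYP-D3(BJ)/def2-SVP in the gas phase, in electronic energy, above the separated molecules. For the reaction, it has a -46.6 kcal/mol reaction energy at ωB97X-D/def2-SVP//B3LYP-D3(BJ)/def2-SVP in the gas phase, in electronic energy, between the separate, relaxed molecules of the two sides. From B3LYP-D3(BJ)/def2-SVP to ωB97X-D/def2-SVP//B3LYP-D3(BJ)/def2-SVP the barrier, counted from the separated molecules, rises by 4.4 kcal/mol; both barriers are in electronic energy in the gas phase.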